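Notes to self on a single step. On seeing the two structures, the forecaster reasoned that this should be a carbonyl-ene reaction, all in one cyclic transition state with no intermediate.

Start with who is who: partner A is `C=[C:2]=[CH:5][CH2:3]N`, which bears C2, C3, C5 and H3, and partner B is `[CH2:8]=[O:1]`, which bears O1 and C8. C2 is the central carbon of an allene unit, with a terminal methylene on one side and C5 on the other. C3 carries the amino group and H3. Reading across to the product, C8-C2 forms, O1-H3 forms and C3-H3 breaks. C2-C5 drops to a single bond, C5-C3 rises to a double bond, and C8-O1 drops to a single bond. The terminal methylene on C2 stays put, C2 ends up carrying the arm made of C8 and O1, and the amino group ends up on the new double bond. Going round C2, C5, C3, H3, O1 and C8 gives a ring of six atoms at the transition state.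

Now the reasoning toward a barrier. The forecaster expected the amino group on C3 to donate electron density into the allylic fragment. That donation should raise the energy of the electrons delivered through the allene to the carbonyl. The forecaster also expected the amino group to weaken C3-H3 and make H3 easier to transfer. The forecaster argued that the conjugation of the product should already be felt at the transition state. Partner B was thought to be the most reactive simple carbonyl partner. The forecaster concluded that the barrier should lie below that of a plain alkene reacting with partner B.

The hydrogen came next. The forecaster pictured H3 roughly midway between C3 and O1. It expected C3-H3 to be noticeably stretched. It also expected H3 to sit slightly closer to O1 than to C3. With the carbon-carbon bond partly made and H3 about midway across, the forecaster judged that the transition state would be central.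

On to the calculation, and the energy convention to keep in mind: the level is ωB97M-V/def2-TZVP//B3LYP-D3(BJ)/def2-SVP in the gas phase and the energies are given in electronic energy, unless something else is named; a barrier is counted from the separated molecules. The climb itself, level by level: on the geometries optimised at B3LYP-D3(BJ)/def2-SVP, the saddle point's and those of the minima on both sides, the barrier in electronic energy above the separated molecules in the gas phase comes to 21.1 kcal/mol at B3LYP-D3(BJ)/def2-SVP, 26.7 kcal/mol at M06-2X/def2-TZVP and 27.8 kcal/mol at ωB97M-V/def2-TZVP. The blind forecast of 22.0 kcal/mol for the barrier in electronic energy above the separated molecules at ωB97M-V/def2-TZVP//B3LYP-D3(BJ)/def2-SVP in the gas phase lies 5.8 kcal/mol under the calculated value.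

What does reaching the saddle point cost each molecule? Here the electronic distortion energy of partner A at B3LYP-D3(BJ)/def2-SVP in the gas phase, 33.1 kcal/mol, is larger than that of partner B, 10.1 kcal/mol. The two distorted molecules then meet with an electronic interaction energy of -22.2 kcal/mol between the two distorted partners at the transition state at B3LYP-D3(BJ)/def2-SVP in the gas phase. A look at the frontier orbitals comes next: the gap from the HOMO of partner B to the LUMO of partner A at B3LYP-D3(BJ)/def2-SVP, 7.7 eV, is larger than the gap from the HOMO of partner A to the LUMO of partner B at B3LYP-D3(BJ)/def2-SVP, 5.1 eV.

Now the geometry, beginning with the new carbon-carbon contact. The saddle point has a C8-C2 distance of 2.06 Å at the transition state, set beside a C8-C2 distance of 1.52 Å at the product end of the path.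

The hydrogen's new partner is O1. The optimised structure has an O1-H3 distance of 1.35 Å at the transition state, and the path ends at an O1-H3 distance of 0.97 Å at the product end of the path. The blind forecast of 1.24 Å for O1-H3 at the transition state is 0.11 Å shorter than the calculated value.

On the side that H3 leaves, the path opens with a C3-H3 distance of 1.10 Å at the reactant end of the path and reaches a C3-H3 distance of 1.27 Å at the transition state. The forecast of 1.38 Å for C3-H3 is 0.11 Å longer than the calculated value.

For the electronic picture I need a definition: by bond order is meant the Wiberg bond order in the IAO basis, by charge the IAO charge, at B3LYP-D3(BJ)/def2-SVP. Charge moves between the two molecules on the way up: partner A has given up 0.20 e of charge at the transition state, and partner B has taken up 0.20 e of charge at the transition state. The carbonyl oxygen shows -0.36 e on O1 at the reactant end of the path and -0.45 e on O1 at the transition state.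

How far have the bonds come? The three bonds that are made or broken show C8-C2 with a bond order of 0.43, O1-H3 with a bond order of 0.33 and C3-H3 with a bond order of 0.53. The three bonds that only change order show C2-C5 with a bond order of 1.47, C5-C3 with a bond order of 1.26 and C8-O1 with a bond order of 1.46. As progress, C8-C2 has made 44% of its change in bond order; O1-H3 has made 38% of its change in bond order; C3-H3 has made 43% of its change in bond order. On average the three forming and breaking bonds stand at 41% of their change in bond order. The blind forecast that the transition state would be central holds: the transition state is central.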